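`CC/[CH:9]=[N+:3](/C)[O-:4].CC(=O)N[CH:6]=[CH2:1]`

Look at the drawing with me. N3 carries a methyl group and a formal positive charge, and O4, bonded to it, carries a formal negative charge. C9, doubly bonded to N3, carries an ethyl group and one hydrogen. On the other molecule, C6 carries the acetamido group through that group's nitrogen, and C1 is a bare methylene end. Here is the reaction as drawn: `CC/[CH:9]=[N+:3](/C)[O-:4].CC(=O)N[CH:6]=[CH2:1]>>CC[C@@H:9]1[N:3](C)[O:4][C@@H:6](NC(C)=O)[CH2:1]1`. As drawn, from left to right, this step is a 1,3-dipolar cycloaddition of a nitrone to an alkene.

Which bonds change? Two bonds form, C9-C1 and O4-C6. C9-N3 drops to a single bond, and C1-C6 drops to a single bond. Now count the ring in the product: C9, N3, O4, C6 and C1 make five atoms.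

The saddle point and the minima on both sides were optimised at B3LYP-D3(BJ)/def2-SVP. At the saddle point, the reacting atoms form a ring of five atoms, and the transition state is endo. Every other level you meet here is a single point on those structures. What does each of them do to the barrier, and how high is the barrier at each one?

Before we take the energies, fix the convention: what follows is electronic energy at B3LYP-D3(BJ)/def2-SVP in the gas phase, with each barrier counted from the separated molecules, wherever nothing else is named. Begin with the shifts. Set against B3LYP-D3(BJ)/def2-SVP, B3LYP-D3(BJ)/6-31G(d)//B3LYP-D3(BJ)/def2-SVP moves the barrier, counted from the separated molecules, by 0.2 kcal/mol: the two values count as about the same; both barriers are in electronic energy in the gas phase. And the next level? Set against B3LYP-D3(BJ)/def2-SVP, M06-2X/def2-TZVP//B3LYP-D3(BJ)/def2-SVP raises the barrier, counted from the separated molecules, by 8.3 kcal/mol; both barriers are in electronic energy in the gas phase. And the remaining one? Set against B3LYP-D3(BJ)/def2-SVP, ωB97X-D/def2-TZVP//B3LYP-D3(BJ)/def2-SVP raises the barrier, counted from the separated molecules, by 8.5 kcal/mol; both barriers are in electronic energy in the gas phase.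

Now for the barriers themselves, level by level. One set of structures, the saddle point and the minima on both sides as optimised at B3LYP-D3(BJ)/def2-SVP, gives a barrier in electronic energy above the separated molecules in the gas phase of 7.9 kcal/mol at B3LYP-D3(BJ)/def2-SVP, 7.7 kcal/mol at B3LYP-D3(BJ)/6-31G(d), 16.2 kcal/mol at M06-2X/def2-TZVP and 16.4 kcal/mol at ωB97X-D/def2-TZVP.

Turn now from the saddle point to the two ends of the path. What separates the reactants from the product? The calculation starts you off with a reaction energy of -27.7 kcal/mol between the separate, relaxed molecules of the two sides, in electronic energy at B3LYP-D3(BJ)/def2-SVP in the gas phase. Beside it stands a reaction energy of -29.7 kcal/mol between the separate, relaxed molecules of the two sides, in electronic energy at B3LYP-D3(BJ)/6-31G(d)//B3LYP-D3(BJ)/def2-SVP in the gas phase. Then comes a reaction energy of -28.6 kcal/mol between the separate, relaxed molecules of the two sides, in electronic energy at M06-2X/def2-TZVP//B3LYP-D3(BJ)/def2-SVP in the gas phase. Last comes a reaction energy of -27.6 kcal/mol between the separate, relaxed molecules of the two sides, in electronic energy at ωB97X-D/def2-TZVP//B3LYP-D3(BJ)/def2-SVP in the gas phase.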